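Start with the groups on the reacting atoms. In `C[C:1](=[CH2:4])[CH:5]=[O:3]` a methyl group sits on C1; C4 is a terminal methylene carbon, C5 carries the aldehyde hydrogen and is doubly bonded to O3. In `C1[CH:9]=[CH:8]1` the carbons C8 and C9 share the double bond of a three-membered ring, and a single methylene carbon bridges them.

Which bonds have to change? C4-C9 forms and O3-C8 forms. C4-C1, C5-O3 and C9-C8 each drop to a single bond, while C1-C5 rises to a double bond. The reacting atoms form a ring of six atoms at the transition state. The product is a six-membered ring containing oxygen, fused to the three-membered ring.

Where is the fork? Both paths change the same bonds and go by different names. The exo path is `C[C:1](=[CH2:4])[CH:5]=[O:3].C1[CH:9]=[CH:8]1>>C[C:1]1=[CH:5][O:3][C@H:8]2C[C@H:9]2[CH2:4]1`, and the endo path ends in `CC1=CO[C@@H]2C[C@@H]2C1`. The two products as drawn are mirror images, but the hand shown is arbitrary: each path gives both enantiomers.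

What would one expect from the structures alone? The forecaster reasoned that the methylene hydrogens of the small ring would come into weak attractive contact with the oxygen and the conjugated carbons in the endo arrangement. It reasoned that the exo arrangement could not have that contact. The forecaster thought that the methyl group on C1 would be out of the way of the new bonds. It thought that the exo arrangement would set the hydrogens on C8 and C9 against those on C4 and C5, a contact expected to be slightly unfavourable. The forecaster expected that the endo path would have the lower barrier, by a gap that should be small.

A convention comes ahead of any energy: energies are given in electronic energy at ωB97M-V/def2-TZVP//B3LYP-D3(BJ)/def2-SVP in the gas phase, unless something else is named, and a barrier is counted from the separated molecules. On the question of which barrier lies where, the blind forecast that the endo path would have the lower barrier holds: the barrier in electronic energy above the separated molecules at ωB97M-V/def2-TZVP//B3LYP-D3(BJ)/def2-SVP in the gas phase on the endo path, 14.7 kcal/mol, is lower than that on the exo path, 19.2 kcal/mol. The blind forecast of 1.5 kcal/mol for the gap by which the endo path would lie below the other, both barriers taken in electronic energy above the separated molecules at ωB97M-V/def2-TZVP//B3LYP-D3(BJ)/def2-SVP in the gas phase, came out 3.0 kcal/mol too small.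

How do the two barriers stand against each other from the common zero? In the calculation, the barrier in electronic energy above the separated molecules at ωB97M-V/def2-TZVP//B3LYP-D3(BJ)/def2-SVP in the gas phase of the exo path lies 4.5 kcal/mol above that of the endo path. Among these two, the endo path is favoured over the exo path, of the paths computed.

What about the products? On that side, the reaction energy in electronic energy between the separate, relaxed molecules of the two sides at ωB97M-V/def2-TZVP//B3LYP-D3(BJ)/def2-SVP in the gas phase on the endo path, -53.4 kcal/mol, and that on the exo path, -53.4 kcal/mol, are about the same.

What do the transition states look like? For the quantities that follow, the bond orders are of Wiberg's kind, in the IAO basis and the charges are IAO charges, at B3LYP-D3(BJ)/def2-SVP. As to position, the transition state is early in both paths. For the two new bonds, at the endo transition state, O3-C8 is less advanced than C4-C9. The optimised saddle points carry -0.20 e on C4 at the exo transition state and -0.22 e on C4 at the endo transition state. Beyond that, the two paths are about the same in the mean share of their change in bond order that the two forming bonds have made, the charge on O3, the charge on C9, the charge on C8 and the synchronicity, all at the transition state.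

What do the barriers look like at the level of the geometries themselves? There, the barrier in electronic energy above the separated molecules at B3LYP-D3(BJ)/def2-SVP in the gas phase on the exo path, 12.4 kcal/mol, is higher than that on the endo path, 8.4 kcal/mol.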